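The bonds to be made and broken in `CC[C:3]1=[CH:6][C@H:9]([SiH3:5])[CH:4]=[CH:7]1>>CC[C:3]1=[CH:7][C@@H:4]([SiH3:5])[CH:9]=[CH:6]1` are these: Si5-C4 forms and Si5-C9 breaks. What do you see in the reactant? Read the ring round from the carbon with the ethyl group: C3, C6, C9, C4, C7, and back to C3. That is a five-membered ring of carbon atoms. C3 carries the ethyl group, C9 carries the silyl group and one hydrogen, and C4, C6 and C7 carry one hydrogen each. Where are the double bonds? They are C3-C6 and C4-C7, and C9 is the one ring atom with four single bonds.

Now follow the silicon. C9 and C4 are neighbours in the ring, so the silyl group passes to an adjacent carbon and the ring stays closed. What must the other bonds do? C4 takes on silicon, so C4-C7 drops to a single bond. C7-C3 then rises to a double bond, and C3-C6 drops to a single bond. C9 has lost its silicon, and C9-C6 rises to a double bond. You can count it up: one bond forms, one breaks, and four change their order. Which parts stay out of it? The ethyl group and the three hydrogens on silicon are untouched, and no ring bond opens.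

What kind of product is this? Read its ring round from C3: C7, C4, C9, C6. You meet the ethyl-bearing carbon, a double bond to a ring carbon with one hydrogen, the silyl-bearing carbon, and then a second double bond, exactly the sequence of the reactant. The two drawings differ in the handedness at the silyl-bearing carbon alone, C9 in the reactant and C4 in the product, so the product is the mirror image of the reactant.

No structure was relaxed in a solvent: each number there rests on single points at the gas-phase geometries and is set against the gas phase; energies are electronic, at B3LYP-D3(BJ)/def2-SVP, the barrier counted from the minimum at the reactant end of the path; 0.5 kcal/mol or less counts as about the same. For this shift of silicon from C9 to C4, the calculation gives a barrier of 14.6 kcal/mol in the gas phase. Acetonitrile lowers the barrier by 0.3 kcal/mol in the conductor-like model and lowers it by 0.3 kcal/mol in SMD: both count as about the same as in the gas phase. Toluene lowers the barrier by 0.2 kcal/mol in the conductor-like model and lowers it by 0.1 kcal/mol in SMD: both count as about the same as in the gas phase. Acetonitrile and toluene leave the barrier about where the other does, 0.1 kcal/mol apart, both in the conductor-like model. The charges are IAO charges. The labelled atoms are the ring carbons C3, C4, C6, C7 and C9 and the silicon Si5, and the bonds that change at them are Si5-C4, Si5-C9, C9-C6, C7-C3, C4-C7 and C3-C6. Signs aside, the labelled atoms bear about as much charge at the transition state as at the reactant end of the path. Take 100 steps computed alike whose labelled atoms bear about as much charge, signs aside, at the transition state: acetonitrile in the conductor-like model lowers the barrier in 48 of them, leaves it about the same in 35 and raises it in 17; this step is among the 35 with about the same barrier; in SMD acetonitrile leaves this step's barrier about the same.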